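`Clc1ccc([CH2:1][C:7]Cl)cc1`

A chlorine atom sits on C7, and its neighbour C1 carries H1, one further hydrogen and a chlorophenyl ring: `Clc1ccc([CH2:1][C:7]Cl)cc1>>Clc1ccc(/[CH:1]=[CH:7]/Cl)cc1`.

The step drawn here, read from left to right, is a 1,2-shift of hydrogen in a singlet carbene.

The drawing settles what changes. H1-C7 forms, H1-C1 breaks and C1-C7 rises to a double bond. C7 starts with two neighbours, the chlorine and C1, and ends with three. C1 starts with four neighbours and ends with three. The ring and both chlorine atoms keep their places.

Two questions remain open. How high is the saddle point that H1 has to cross? And does one figure stand for that height, or several?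

A height needs a convention first. The level is ωB97M-V/def2-TZVP//B3LYP-D3(BJ)/def2-SVP in the gas phase, the energies are given in electronic energy and a barrier is counted from the reactant at its lowest located minimum, unless something else is named. For the passage of H1 from C1 to C7, the calculation gives an 8.0 kcal/mol barrier at ωB97M-V/def2-TZVP//B3LYP-D3(BJ)/def2-SVP in the gas phase, in electronic energy, above the reactant at its lowest located minimum.

What becomes of that figure once the vibrations of the molecule enter? The zero-point term is the next one in the series, and with it the step has a 6.2 kcal/mol barrier at ωB97M-V/def2-TZVP//B3LYP-D3(BJ)/def2-SVP in the gas phase, in electronic energy with zero-point energy, above the reactant at its lowest located minimum.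

What does the enthalpy say? Here the same saddle point stands at a 5.9 kcal/mol barrier at ωB97M-V/def2-TZVP//B3LYP-D3(BJ)/def2-SVP in the gas phase, in enthalpy, above the reactant at its lowest located minimum.

And the free energy? The free energy of activation is the difference in free energy between the transition state and the reactant, the quantity that enters the rate constant of a step. For this hydrogen shift the calculation arrives at a 7.3 kcal/mol barrier at ωB97M-V/def2-TZVP//B3LYP-D3(BJ)/def2-SVP in the gas phase, in free energy (harmonic, 1 atm), above the reactant at its lowest located minimum. Going from electronic energy to free energy (harmonic, 1 atm) at B3LYP-D3(BJ)/def2-SVP in the gas phase moves the barrier, counted from the reactant at its lowest located minimum, by 0.7 kcal/mol: the two values count as about the same.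

How much hangs on the low vibrational modes? A separate treatment of these modes yields a 6.6 kcal/mol barrier at ωB97M-V/def2-TZVP//B3LYP-D3(BJ)/def2-SVP in the gas phase, in free energy (low modes after Grimme, 1 atm), above the reactant at its lowest located minimum.

What remains is the standard state. With the harmonic treatment, the other standard state yields a 7.3 kcal/mol barrier at ωB97M-V/def2-TZVP//B3LYP-D3(BJ)/def2-SVP in the gas phase, in free energy (harmonic, 1 M), above the reactant at its lowest located minimum. With the low modes treated apart, it yields a 6.6 kcal/mol barrier at ωB97M-V/def2-TZVP//B3LYP-D3(BJ)/def2-SVP in the gas phase, in free energy (low modes after Grimme, 1 M), above the reactant at its lowest located minimum.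

Where does the step lead? Past the saddle point lies `Cl/[CH:7]=[CH:1]/c1ccc(Cl)cc1`, with H1 on C7 and a double bond between C1 and C7.

The step has a reaction energy of -59.8 kcal/mol at ωB97M-V/def2-TZVP//B3LYP-D3(BJ)/def2-SVP in the gas phase, in electronic energy, between the minima at the two ends of the path.

The calculation also shows a reaction energy of -64.9 kcal/mol at B3LYP-D3(BJ)/def2-SVP in the gas phase, in electronic energy, between the minima at the two ends of the path.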